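Let us put on the board what the forecaster could see, and what not. It had the two drawn structures, `Fc1ccc(/[CH:6]=[CH:9]/[CH2:2][O:3][CH:4]=[CH2:7])cc1` going to `Fc1ccc([C@H:6]([CH2:7][CH:4]=[O:3])[CH:9]=[CH2:2])cc1`, the bonds that change, and the word that the reacting atoms close a ring of six atoms in a boat shape. It had no energy, no length and no bond order from the calculation.

We can read the drawing ourselves. C7 is the methylene end of the vinyl group on O3, and C6 is the alkene carbon that carries the fluorophenyl ring. C7-C6 forms, and O3-C2 breaks. C4-O3 rises to a double bond, so the product ends in an aldehyde. C2-C9 rises to a double bond as well, while C7-C4 drops to a single bond and C9-C6 drops to a single bond.

Now the reasoning from the structures alone. The forecaster reasoned that the aryl group is conjugated with the alkene in the reactant, and that this conjugation would be given up as C6 becomes tetrahedral. That loss should push the barrier up against an unsubstituted parent. The forecaster argued that the same aryl group would steady the character developing at the allyl terminus, and that the para fluorine would weaken this help slightly. For the boat it expected eclipsing along the new bond and a flagpole-like contact between C4 and C9, so the boat should stand above the chair. The forecaster assumed a chair barrier as its base and expected the boat to cost extra on top of it. For the geometry it expected the new carbon-carbon bond to be long and the carbon-oxygen bond to be stretched, and it guessed that making and breaking would have come about equally far.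

We turn to the optimised saddle point, geometry first. The new bond appears there as C7-C6 measuring 2.47 Å at the transition state. The forecast of 2.30 Å for C7-C6 came out 0.17 Å too short. For scale, the finished bond is C7-C6 measuring 1.55 Å at the product end of the path. The ether bond starts as O3-C2 measuring 1.42 Å at the reactant end of the path, and at the top of the path we find O3-C2 measuring 2.06 Å at the transition state. On that distance, the forecast of 1.95 Å for O3-C2 came out 0.11 Å too short, which counts as a hit.

Lengths are one way to look at it, so let us also ask how far each bond has come. A word on definitions: the bond orders are of Wiberg's kind, in the IAO basis and the charges are IAO charges, at B3LYP-D3(BJ)/def2-SVP. By that count C7-C6 stands at 27% of its change in bond order at the transition state, and O3-C2 stands at 66% of its change in bond order. So breaking runs ahead of making, against the forecaster's guess that the two would have come about equally far. On average the two forming and breaking bonds stand at 47% of their change in bond order. As to where the saddle point lies on the path, the blind forecast that the transition state would be central holds: this is a central transition state.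

That leaves the height. Our convention is this: barriers are counted from the minimum at the reactant end of the path; unless something else is named they are given in electronic energy with zero-point energy, in the gas phase, at ωB97M-V/def2-TZVP//B3LYP-D3(BJ)/def2-SVP. The reaction closes with a reaction energy in electronic energy with zero-point energy between the minima at the two ends of the path at ωB97M-V/def2-TZVP//B3LYP-D3(BJ)/def2-SVP in the gas phase that comes to -13.4 kcal/mol. For the climb through the boat, the calculation finds a barrier of 35.1 kcal/mol in electronic energy with zero-point energy above the minimum at the reactant end of the path at ωB97M-V/def2-TZVP//B3LYP-D3(BJ)/def2-SVP in the gas phase. The blind forecast of 32.0 kcal/mol for the barrier in electronic energy with zero-point energy above the minimum at the reactant end of the path at ωB97M-V/def2-TZVP//B3LYP-D3(BJ)/def2-SVP in the gas phase came out 3.1 kcal/mol too low.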